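How do I read this step from the structures alone: `C[C:2]#[CH:5].CC(C)C[S:1][OH:4]>>CC(C)C[S@@:1]([C:2](C)=[CH2:5])=[O:4]`?

When the system reaches its transition state, how far has H4 travelled on its way from O4 to C5? We can build up to that from the drawing, one patient look at a time.

Partner A is `[CH:5]#[C:2]C`, which bears C2 and C5, and partner B is `CC(C)C[S:1][OH:4]`, which bears S1, O4 and H4.

The step drawn here, read from left to right, is a syn addition of a sulfenic acid to an alkyne over five centres, giving the vinyl sulfoxide.

Now read the two sides against each other. On the left, H4 sits on O4, and C2 and C5 share a triple bond. On the right, the former H4 sits on C5, and S1 sits on C2. So C5-H4 forms, C2-S1 forms and O4-H4 breaks: two bonds form and one breaks. Next, look at what stands around the reacting atoms. C2 carries a methyl group, and C5 carries one hydrogen of its own. S1 carries the isobutyl group, which stays on sulfur in the product, and O4 stays on S1 as well.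

That leaves several open questions. Do these changes come in separate stages? How long are the three bonds at the transition state? Which partner gives up electrons? What does it cost to bend each partner into shape?

Take the stages to begin with: the path has a single stage. H4 starts out with an O4-H4 distance of 0.98 Å at the reactant end of the path. The optimised saddle point has C5-H4 at 1.44 Å and C2-S1 at 2.39 Å and O4-H4 at 1.17 Å at the transition state.

To measure each bond's progress, note that the charges are IAO charges and the bond orders are of Wiberg's kind, in the IAO basis, at B3LYP-D3(BJ)/def2-SVP. The two bonds to H4 show a C5-H4 bond order of 0.37 at the transition state and an O4-H4 bond order of 0.51. C5-H4 stands at 39% of its change in bond order, and O4-H4 stands at 39% of its change in bond order. That brings us to the opening question: O4-H4 and C5-H4 are about equally far along at the transition state, and along the path O4-H4 and C5-H4 change together.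

Now turn to the sulfur end. C2-S1 stands at 44% of its change in bond order at the transition state, and the bond order of C5-H4 at the transition state, 0.37, and that of C2-S1, 0.37, are about the same. The carbon pair of partner A shows a C5-C2 bond order of 2.35 at the transition state. Over the whole set of changes, on average the three forming and breaking bonds stand at 41% of their change in bond order, and this is a central transition state.

Which partner gives up electrons? In the calculation, partner B has given up 0.14 e of charge at the transition state, and partner A has taken up 0.14 e of charge at the transition state. On the sulfur itself we can compare the two ends: S1 starts with a charge of 0.31 e on S1 at the reactant end of the path and then has a charge of 0.58 e on S1 at the transition state.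

That leaves the energies, beginning with the price of bending. Unless the sentence names something else, read every energy as free energy (low modes after Grimme, 1 atm) at ωB97M-V/def2-TZVP on geometries from B3LYP-D3(BJ)/def2-SVP in the gas phase and every barrier as measured from the complex of the two partners. The electronic distortion energy of partner A at B3LYP-D3(BJ)/def2-SVP in the gas phase, 19.2 kcal/mol, and that of partner B, 19.5 kcal/mol, are about the same. Set against this cost is an electronic interaction energy of -30.7 kcal/mol between the two distorted partners at the transition state at B3LYP-D3(BJ)/def2-SVP in the gas phase.

How high is the step itself? The calculation gives a barrier of 19.1 kcal/mol at ωB97M-V/def2-TZVP//B3LYP-D3(BJ)/def2-SVP in the gas phase, in free energy (low modes after Grimme, 1 atm), above the complex of the two partners.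

And where does the step end? The vinyl product lies at the far end of the path, with a reaction energy of -20.3 kcal/mol at ωB97M-V/def2-TZVP//B3LYP-D3(BJ)/def2-SVP in the gas phase, in free energy (low modes after Grimme, 1 atm), between the minima at the two ends of the path.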